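`[CH:5]#[N+:7][CH2-:6].CC(C)OC[C:3]#[CH:9]`

Bonds C5-C9 and C6-C3 are the two to make in `[CH:5]#[N+:7][CH2-:6].CC(C)OC[C:3]#[CH:9]>>CC(C)OC[C:3]1=[CH:9][CH:5]=[N:7][CH2:6]1`. The step drawn here, read from left to right, is a 1,3-dipolar cycloaddition of a nitrile ylide to an alkyne. The first molecule, `[CH:5]#[N+:7][CH2-:6]`, is a chain of three heavy atoms with N7 in the middle, carrying the formal positive charge. C5 bears one hydrogen and is tied to N7 by a triple bond. C6 is a methylene end, singly bonded to N7, and carries the formal negative charge. The second molecule, `[CH:9]#[C:3]COC(C)C`, is a terminal alkyne and an ether. Its triple bond joins C9, which bears one hydrogen, to C3, which bears a methylene group linked through oxygen to an isopropyl group. C5 bonds to C9, the alkyne end with the hydrogen, and C6 bonds to C3, the end with the ether side chain. No bond is drawn as breaking outright: C9-C3 is a triple bond in the alkyne and a double bond in the product, and the triple bond at the nitrogen likewise becomes a double bond. The product, `CC(C)OC[C:3]1=[CH:9][CH:5]=[N:7][CH2:6]1`, is neutral and has a new five-membered ring, with the ether side chain on C3 and a ring methylene at C6. Counted from the separated molecules: electronic energies, gas phase, geometries from B3LYP-D3(BJ)/def2-SVP throughout. From B3LYP-D3(BJ)/def2-SVP to ωB97M-V/def2-TZVP this step's barrier goes from 5.5 kcal/mol to 7.9 kcal/mol: by +2.4 kcal/mol. The class's own record, 143 steps computed alike: a median move of +2.8 kcal/mol, eight of ten from +2.2 kcal/mol to +3.5 kcal/mol: this step lies inside that span. For a next step computed alike expect the barrier at ωB97M-V/def2-TZVP within 0.7 kcal/mol of its barrier at B3LYP-D3(BJ)/def2-SVP plus the class's median: it held in eight of ten or more of these steps. With nothing added this step's barriers at B3LYP-D3(BJ)/def2-SVP and at ωB97M-V/def2-TZVP lie 2.4 kcal/mol apart; with the median added the sum reads 8.3 kcal/mol and misses by 0.4 kcal/mol: within the allowance. This step belongs to the 143 steps counted.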